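`C=CC[N:1]=[N+:9]=[N-:8].C[C:5](C(=O)C(F)(F)F)=[CH2:2]>>C=CC[N:1]1[N:9]=[N:8][CH2:2][C@:5]1(C)C(=O)C(F)(F)F`

`C=C[N:1]=[N+:9]=[N-:8].C[C:5](C(=O)C(F)(F)F)=[CH2:2]>>C=C[N:1]1[N:9]=[N:8][CH2:2][C@:5]1(C)C(=O)C(F)(F)F`

Read from left to right, both reactions drawn here are of one class: each is a 1,3-dipolar cycloaddition of an azide to an alkene.

What stays the same in the allyl member and the vinyl member is the alkene and the azide chain. The alkene is a ketone with a double bond next to its carbonyl: C2 is a bare methylene end, double-bonded to C5, and C5 carries a methyl group and the carbonyl, whose other side is a trifluoromethyl group. The azide chain runs N1, N9, N8, with the formal plus charge on N9 and the formal minus charge on N8. In both members, two bonds form: N1-C5 and N8-C2. The azide's two ends thus clamp onto the two alkene carbons, with N1 on the substituted carbon and N8 on the methylene end. C5-C2 drops to a single bond, and so does N1-N9.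

The one thing changed is the group on N1, which is an atom that takes on a new bond. In the allyl member, a methylene carbon stands between N1 and a terminal carbon-carbon double bond. In the vinyl member, that double bond is attached directly to N1. In both, this double bond is drawn unchanged from start to finish. Each product is a five-membered ring of N1, N9, N8, C2 and C5, a triazoline with a double bond between N9 and N8. C5 keeps its methyl group and its trifluoromethyl ketone, and N1 keeps its allyl or vinyl group.

Electronic energy and the gas phase apply to every barrier here; either member's barrier starts from the separated molecules; each structure is the one optimised at B3LYP-D3(BJ)/def2-SVP, whatever the level of its energy; no lower barrier is named where the two lie within 1.0 kcal/mol. For the allyl member the barrier at B3LYP/def2-SVP is 18.8 kcal/mol, for the vinyl member it is 19.2 kcal/mol; with 0.4 kcal/mol between the two, the barriers are too close to call. At B3LYP-D3(BJ)/def2-SVP the barrier is 8.7 kcal/mol for the allyl member and 10.8 kcal/mol for the vinyl member; the allyl member's is the lower by 2.1 kcal/mol. The change from B3LYP/def2-SVP to B3LYP-D3(BJ)/def2-SVP moves the allyl member's barrier by -10.1 kcal/mol and the vinyl member's by -8.4 kcal/mol; the gap, the vinyl member's barrier less the allyl member's, goes from +0.4 kcal/mol to +2.1 kcal/mol: a move of 1.7 kcal/mol. For the 490 pairs counted in this class, which 505 reactions make up, the median size of a barrier's move is 7.5 kcal/mol, that of a gap's move 0.6 kcal/mol; 1.3 kcal/mol or less is the move of eight gaps in ten; where the gap is called at B3LYP/def2-SVP, in 267 pairs, the order holds at B3LYP-D3(BJ)/def2-SVP in 218, turns in 1 and is too close to call in 48; this pair is among those counted. Where a further pair of the class comes in, the gap at B3LYP/def2-SVP carries over to B3LYP-D3(BJ)/def2-SVP as it is, within 1.3 kcal/mol in eight cases of ten; a barrier by itself moves by 7.5 kcal/mol in the median, at least twice as far as a gap (0.6 kcal/mol); how true either level is lies outside these numbers. With 1.7 kcal/mol, the move of this pair's gap lies beyond the allowance of 1.3 kcal/mol; the order of the two is too close to call at B3LYP/def2-SVP and called at B3LYP-D3(BJ)/def2-SVP, with the allyl member the lower.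

How often such an estimate holds was counted on some computed cases of the class; for further cases it may hold less often.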